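Notes to self on what "the barrier" means for this cycloaddition. Start with the drawn structures. The diene `Br[C:8]([CH:9]=[CH2:1])=[CH2:7]` carries a bromine on C8, an inner carbon of the chain C1, C9, C8, C7; both ends, C1 and C7, are plain methylene groups. The aldehyde `C1CC1[CH:2]=[O:3]` has a cyclopropyl ring on the carbonyl carbon C2, and O3 bears nothing else. In the product `Br[C:8]1=[CH:9][CH2:1][O:3][C@@H:2](C2CC2)[CH2:7]1` two new bonds appear: C7-C2 forms and C1-O3 forms. C8-C9 rises to a double bond, while C7-C8, C9-C1 and C2-O3 each drop to a single bond. The reacting atoms make a ring of six at the transition state, and the arrangement is exo.

The forecaster reasoned that the bromine takes some electron density out of the diene and would give no real acceleration. It thought that an aldehyde with no acid to help should be a poor partner, so it expected a climb above that of an all-carbon case. For the reaction energy the forecaster argued that the carbon-oxygen bond made and the carbonyl pi bond given up should both be strong, so it expected less energy released than in an all-carbon case.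

Convention before any number: unless something else is named, an energy here is an electronic energy at ωB97M-V/def2-TZVP on geometries from B3LYP-D3(BJ)/def2-SVP in the gas phase, and a barrier is counted from the separated molecules. For the saddle point the calculation finds a barrier in electronic energy above the separated molecules at ωB97M-V/def2-TZVP//B3LYP-D3(BJ)/def2-SVP in the gas phase that comes to 28.7 kcal/mol. On that number, the blind forecast of 27.0 kcal/mol for the barrier in electronic energy above the separated molecules at ωB97M-V/def2-TZVP//B3LYP-D3(BJ)/def2-SVP in the gas phase lies 1.7 kcal/mol under the calculated value and counts as a hit. The product side comes with a reaction energy of -25.8 kcal/mol in electronic energy between the separate, relaxed molecules of the two sides at ωB97M-V/def2-TZVP//B3LYP-D3(BJ)/def2-SVP in the gas phase. The blind forecast of -24.0 kcal/mol for the reaction energy in electronic energy between the separate, relaxed molecules of the two sides at ωB97M-V/def2-TZVP//B3LYP-D3(BJ)/def2-SVP in the gas phase lies 1.8 kcal/mol over the calculated value and counts as a hit.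

Now the starting point of the count. The two partners form a complex on their way in, and taking it as zero leads to a barrier in electronic energy above the complex of the two partners at ωB97M-V/def2-TZVP//B3LYP-D3(BJ)/def2-SVP in the gas phase that comes to 31.9 kcal/mol. Same question at the geometry's own level: counted from the complex of the two partners the barrier in electronic energy at B3LYP-D3(BJ)/def2-SVP in the gas phase is 4.5 kcal/mol higher than counted from the separated molecules. The depth of the complex is no sharp number here: in a double-zeta basis close partners borrow each other's basis functions, and that lowers both the complex and the transition state by a few kcal/mol against the separated molecules.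

Next the level of theory, geometries untouched: with the saddle point and the minima on both sides kept as optimised at B3LYP-D3(BJ)/def2-SVP, the barrier in electronic energy above the separated molecules in the gas phase comes to 23.9 kcal/mol at B3LYP-D3(BJ)/def2-SVP, 23.1 kcal/mol at B3LYP-D3(BJ)/6-31G(d), 26.0 kcal/mol at M06-2X/6-31G(d), 21.9 kcal/mol at PBE0-D3(BJ)/def2-SVP and 28.7 kcal/mol at ωB97M-V/def2-TZVP. Shifts one at a time, for later look-up. Changing only the basis: going from B3LYP-D3(BJ)/def2-SVP to B3LYP-D3(BJ)/6-31G(d)//B3LYP-D3(BJ)/def2-SVP, in electronic energy in the gas phase, moves the barrier, counted from the separated molecules, by 0.8 kcal/mol, which counts as about the same. Second functional: going from B3LYP-D3(BJ)/def2-SVP to M06-2X/6-31G(d)//B3LYP-D3(BJ)/def2-SVP, in electronic energy in the gas phase, raises the barrier, counted from the separated molecules, by 2.1 kcal/mol. Third: going from B3LYP-D3(BJ)/def2-SVP to PBE0-D3(BJ)/def2-SVP//B3LYP-D3(BJ)/def2-SVP, in electronic energy in the gas phase, lowers the barrier, counted from the separated molecules, by 2.0 kcal/mol.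

Solvent models close the list. For toluene, going from the gas phase to a conductor-like polarizable continuum model of toluene at B3LYP-D3(BJ)/def2-SVP, in electronic energy, moves the barrier, counted from the separated molecules, by 0.4 kcal/mol, which counts as about the same, and going from the gas phase to the SMD (solvation model based on density) continuum model of toluene at B3LYP-D3(BJ)/def2-SVP, in electronic energy, moves the barrier, counted from the separated molecules, by 0.1 kcal/mol, which counts as about the same. For acetonitrile, going from the gas phase to a conductor-like polarizable continuum model of acetonitrile at B3LYP-D3(BJ)/def2-SVP, in electronic energy, moves the barrier, counted from the separated molecules, by 0.9 kcal/mol, which counts as about the same, and going from the gas phase to the SMD (solvation model based on density) continuum model of acetonitrile at B3LYP-D3(BJ)/def2-SVP, in electronic energy, moves the barrier, counted from the separated molecules, by 0.0 kcal/mol, which counts as about the same.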